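`N#CC[C:7]#[N+:2][S-:6].C/[CH:9]=[N:4]/c1ccc(Cl)cc1`

Which atom of the dipole `N#CC[C:7]#[N+:2][S-:6]` bonds to the carbon C9 of the imine `C/[CH:9]=[N:4]/c1ccc(Cl)cc1`: its carbon C7 or its sulfur S6?

The dipole is a chain of three atoms, C7, N2 and S6. C7 and N2 are joined by a triple bond, N2 bears a formal plus charge, S6 bears a formal minus charge, and a cyanomethyl group stands on C7. The two ends of the chain are C7 and S6. The imine has a double bond between C9 and N4, with a methyl group on C9 and a para-chlorophenyl group on N4. Each end of the chain meets one end of that double bond, and there are two ways of pairing them. Either product holds a five-membered ring.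

One way is drawn as `N#CC[C:7]#[N+:2][S-:6].C/[CH:9]=[N:4]/c1ccc(Cl)cc1>>C[C@@H:9]1[C:7](CC#N)=[N:2][S:6][N:4]1c1ccc(Cl)cc1`. The carbon to dipole carbon path: this way round is one of two ways in which these two partners could add; calculation alone does not settle which way such partners take in an experiment. Here C7-C9 forms and S6-N4 forms, and C9-N4 drops to a single bond. The ring of `C[C@@H:9]1[C:7](CC#N)=[N:2][S:6][N:4]1c1ccc(Cl)cc1` runs through C9, C7, N2, S6 and N4, and C7 and N2 are drawn with a double bond between them, where the dipole has a triple one.

The other way is drawn as `N#CC[C:7]#[N+:2][S-:6].C/[CH:9]=[N:4]/c1ccc(Cl)cc1>>C[C@@H:9]1[S:6][N:2]=[C:7](CC#N)[N:4]1c1ccc(Cl)cc1`. This is the carbon to dipole sulfur path. Here C7-N4 forms and S6-C9 forms, and N4-C9 drops to a single bond. The ring of `C[C@@H:9]1[S:6][N:2]=[C:7](CC#N)[N:4]1c1ccc(Cl)cc1` runs through C9, S6, N2, C7 and N4, and once again C7 and N2 are drawn with a double bond between them.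

The two paths have the starting molecules in common, and the loss of the double bond of the imine. They differ in the new bonds: a carbon-carbon and a sulfur-nitrogen bond on one side, a carbon-nitrogen and a sulfur-carbon bond on the other.

Three questions stay open. What distances separate the atoms of the new bonds at each transition state? How high is each barrier? And what charges do the reacting atoms carry at the two saddle points?

Distances come first. By bond order is meant the Wiberg bond order in the IAO basis, by charge the IAO charge, at B3LYP-D3(BJ)/def2-SVP. The pairing of C7 with C9 comes with lengths of 2.09 Å for C7-C9 and 2.76 Å for S6-N4 at the transition state of the carbon to dipole carbon path. Of its two new bonds, the calculation has this to say: at the transition state of the carbon to dipole carbon path, S6-N4 is less advanced than C7-C9. The opposite pairing comes with lengths of 2.03 Å for C7-N4 and 2.84 Å for S6-C9 at the transition state of the carbon to dipole sulfur path. Where along the way do the two saddle points stand? In the optimised structures, the transition state is early in both paths.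

Now the heights. What follows is electronic energy at ωB97M-V/def2-TZVP on geometries from B3LYP-D3(BJ)/def2-SVP in the gas phase wherever nothing else is named, with each barrier counted from the separated molecules. In the calculation, from the carbon to dipole sulfur path to the carbon to dipole carbon path the barrier in electronic energy above the separated molecules at ωB97M-V/def2-TZVP//B3LYP-D3(BJ)/def2-SVP in the gas phase goes up by 13.9 kcal/mol, from -0.7 kcal/mol to 13.2 kcal/mol. The carbon to dipole sulfur path is favoured over the carbon to dipole carbon path, of the paths computed. Beside this stands a second pair of barriers: the barrier in electronic energy above the separated molecules at B3LYP-D3(BJ)/def2-SVP in the gas phase on the carbon to dipole sulfur path, -5.1 kcal/mol, is lower than that on the carbon to dipole carbon path, 5.9 kcal/mol. And what of the products at the far side of each saddle point? The reaction energy in electronic energy between the separate, relaxed molecules of the two sides at ωB97M-V/def2-TZVP//B3LYP-D3(BJ)/def2-SVP in the gas phase on the carbon to dipole carbon path, -41.5 kcal/mol, is higher than that on the carbon to dipole sulfur path, -52.8 kcal/mol.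

That leaves the charges. What does S6, the formally negative end of the dipole, carry at each transition state? The charge on S6 at the transition state of the carbon to dipole carbon path, 0.13 e, is more positive than that at the transition state of the carbon to dipole sulfur path, -0.08 e.

The imine atoms come next. One saddle point has a charge of 0.01 e on C9 at the transition state of the carbon to dipole carbon path and a charge of -0.28 e on N4. The other has a charge of 0.06 e on C9 at the transition state of the carbon to dipole sulfur path and a charge of -0.25 e on N4.

And C7, the atom that bears the cyanomethyl group? The charge on C7 at the transition state of the carbon to dipole sulfur path, 0.16 e, is more positive than that at the transition state of the carbon to dipole carbon path, 0.07 e.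

Does the charge on C7 at the transition state go along with the barrier in this pair?

In this pair the lower barrier in electronic energy above the separated molecules at ωB97M-V/def2-TZVP//B3LYP-D3(BJ)/def2-SVP in the gas phase goes with the more positive charge on C7 at the transition state.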